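What stands at the reacting atoms of `c1cc([C@H:9]2[CH:4]=[CH:2][CH2:1][N:3]=[N:8]2)co1>>c1cc(/[CH:9]=[CH:4]/[CH:2]=[CH2:1])co1.[N:8]#[N:3]`?

The step drawn here, read from left to right, is a retro-Diels-Alder loss of dinitrogen from a 3,6-dihydropyridazine to a diene.

The reactant `[CH:2]1=[CH:4][C@H:9](c2ccoc2)[N:8]=[N:3][CH2:1]1` is a six-membered ring of C9, C4, C2, C1, N3 and N8, with a double bond between N3 and N8 and another between C4 and C2. C9 carries one hydrogen and a furan ring, bonded through a beta carbon, and is a stereocentre. C1 is a methylene carbon with two hydrogens. C4 and C2 carry one hydrogen each. N8 is bonded to C9, N3 to C1, and neither nitrogen carries a substituent.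

Which bonds break? C9-N8 and C1-N3 break, and no new sigma bond appears between any of these atoms.

Which bonds change their order? N3-N8 rises to a triple bond in dinitrogen `N#N`. C9-C4 rises to a double bond, C2-C1 rises to a double bond, and C4-C2 drops to a single bond.

What does the carbon product look like? The diene `[CH2:1]=[CH:2]/[CH:4]=[CH:9]/c1ccoc1` is an open chain of C9, C4, C2 and C1, with the furan ring on C9 and a methylene end at C1. The furan ring and C2 stand trans across C9-C4.

No structure was relaxed in a solvent model: each such model acts on the gas-phase geometries as they are; barriers are heights above the reactant at its lowest located minimum; the level is B3LYP-D3(BJ)/def2-SVP throughout, and the kind of energy is electronic.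

This step's barrier stands at 6.6 kcal/mol in a conductor-like polarizable continuum model of acetonitrile and at 7.0 kcal/mol in the SMD (solvation model based on density) continuum model of acetonitrile, a shift of +0.4 kcal/mol with the change of model.

Taking the 345 counted steps of the class together, the barrier shifts by a median of +0.7 kcal/mol, in eight of ten steps by +0.5 kcal/mol to +0.9 kcal/mol; this step, itself counted, lies below that span.

When a further step of the class is taken up, add 0.7 kcal/mol to its barrier in the conductor-like model of acetonitrile to estimate the one in the SMD model of acetonitrile; the margin on that is 0.2 kcal/mol, the farthest that the span runs from its median; the margin takes up the spread of the shift: how near a continuum model comes to a real solvent is another matter.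

Carried out on this step, the rule gives 6.6 kcal/mol plus 0.7 kcal/mol, that is 7.3 kcal/mol, beside 7.0 kcal/mol computed in the SMD model of acetonitrile; the two lie 0.3 kcal/mol apart, outside the margin; the barrier in the conductor-like model of acetonitrile, left as it is, lies 0.4 kcal/mol from the value computed in the SMD model of acetonitrile.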